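`C1[C@@H:1]([N:4]([CH2:7]c2n1c(C(F)(F)F)nn2)[C:3]([c:6]1[cH:2]ccc(C(F)(c2c3CCCCc3c([nH]n2)=O)F)c1)=[O:5])C`

The fused triazole with its trifluoromethyl group, the ring holding N4, the methyl group on C1, and the aryl ring with its difluoromethylene link to the bicyclic pyridazinone stay the same on both sides of the step.

`C1[C@@H:1]([N:4]([CH2:7]c2n1c(C(F)(F)F)nn2)[C:3]([c:6]1[cH:2]ccc(C(F)(c2c3CCCCc3c([nH]n2)=O)F)c1)=[O:5])C`

The moving part is C3-N4, which joins the carbonyl carbon to the ring nitrogen. No bond forms or breaks: this is a turn about the bond from carbon to nitrogen in a tertiary amide. C3 carries O5 and the aryl carbon C6, while N4 carries C1 and C7 within its ring. Both energies and geometries come from OrbMol v2, a neural network potential.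

A blind forecast came first, made from the drawing, the type of step and a note on the start, with no number in hand. The forecaster took this for a benzamide-type amide whose aryl ring already sat turned out of the amide plane, conjugating weakly with C3 and competing little with donation from nitrogen. The electron-poor triazole, pulling through C7, seemed to weaken that donation, and the branched C1 seemed to add ground-state crowding that the saddle would partly relieve, both placing the barrier below that of a simple dialkyl amide, while the electron-poor aryl ring pushed it back up a little. With no surroundings to stabilise the polar planar amide, the forecaster settled on a moderate barrier. The rotamers were judged to lie near each other in energy, with the methyl on C1 axial and largely out of the way on either side. Placing C1 beside oxygen promised to ease contact with the aryl ring, yet the acidified hydrogens on C7 seemed to attract O5 in the starting form, and this contact was judged the stronger, leaving the end form a little higher. At the saddle, nitrogen was pictured losing its overlap with the carbonyl and pyramidalising, stretching C3-N4 toward a single bond.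

The side of O5 is held by C7 in the starting form and by C1 in the final form. In the starting form the torsion angle O5-C3-N4-C7 is about -10°, at the top of the barrier 64°, in the final form about 140°, and the dihedral angle O5-C3-N4-C1 passes from about -170° in the starting form to -62° at the top of the barrier and to about 0° in the final form. At the top of the barrier C7 and C1 straddle the carbonyl plane and lean toward O5. C3-N4 moves from 1.38 Å in the starting form to 1.44 Å at the top of the barrier and to 1.38 Å in the final form. The sum of the three bond angles at N4 goes from 357° in the starting form to about 335° at the top of the barrier and to 349° in the final form. C3-C6 turns as well on the way: the tilt about C3-C6, counted from flat, is about 85° in the starting form, about 0° at the top of the barrier and about 40° in the final form. C3-C6 goes from 1.50 Å through 1.49 Å at the top of the barrier to 1.50 Å. OrbMol v2 imitates ωB97M-V in def2-TZVPD.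

The energies complete the account. Values are gas-phase electronic energy, measured from the starting form. The rotation crosses a barrier of 7.0 kcal/mol. The path was followed from one initial conformer. Counted from the start, the final form is 2.7 kcal/mol lower, and the path presents a barrier of 9.7 kcal/mol for the way back. Only one of the two ways over the top was computed.

The forecast can now be set against these results. The guess of 14.0 kcal/mol for the barrier lay 7.0 kcal/mol too high. For end minus start the guess stood at 0.3 kcal/mol, 3.0 kcal/mol too high. The guess of 1.44 Å for the axis at the saddle point met the computed value.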